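The bonds to be made and broken in this step carry their atom labels in `O[CH:6]([OH:8])[CH3:2].O=[C:1]=[NH:5]>>O[CH:6]=[O:8].O=[C:1]([NH2:5])[CH3:2]`. Steps of two public data sets, computed anew, with the same pattern of forming, breaking and order-changing bonds between the same elements make up its class. Two bonds form, C2-C1 and H8-N5, and two break, C6-C2 and O8-H8. One reactant, `[CH3:2][CH:6](O)[OH:8]`, is the hydrate of acetaldehyde: C6 bears two hydroxyl groups, one hydrogen and a methyl group whose carbon is C2. One of the two hydroxyl groups holds O8 and H8; the other carries no label and stays on C6. The other reactant, `[NH:5]=[C:1]=O`, is isocyanic acid, a chain of N5, C1 and an unlabelled oxygen, with a double bond on each side of C1 and one hydrogen on N5. As drawn, C1 bears no hydrogen and no carbon group, and no atom in any of the four structures bears a formal charge. The methyl group passes from C6 to C1 with its three hydrogens, and H8 passes from O8 to N5. C6-O8 rises to a double bond, and N5-C1 drops to a single bond. The double bond between C1 and its oxygen stands on both sides of the reaction as drawn. At the saddle point the reacting atoms form a ring of six atoms, running through C6, C2, C1, N5, H8 and O8. The products are formic acid, `[O:8]=[CH:6]O`, where C6 now bears a hydrogen, the hydroxyl group and a double bond to O8, and acetamide, `[CH3:2][C:1]([NH2:5])=O`, where C1 now bears the methyl group and N5 bears two hydrogens, the former H8 among them. Electronic energies in the gas phase, barriers from the separated molecules; both levels on geometries from B3LYP-D3(BJ)/def2-SVP. At M06-2X/def2-TZVP this step's barrier is 67.4 kcal/mol, at ωB97M-V/def2-TZVP 67.8 kcal/mol: a move by +0.4 kcal/mol. Over 130 steps of the class, computed alike, that change has a median of +0.6 kcal/mol; its middle eight tenths run from -0.6 kcal/mol to +1.4 kcal/mol: this step lies inside that span. A next step of this class computed alike: its barrier at M06-2X/def2-TZVP plus the class's median, give or take 1.2 kcal/mol, is what to expect at ωB97M-V/def2-TZVP: it held in eight of ten or more of these steps. For this step too the sum came within the allowance: 68.0 kcal/mol, 0.2 kcal/mol from its barrier at ωB97M-V/def2-TZVP; with nothing added the two barriers lie 0.4 kcal/mol apart; this step is itself among the 130 steps counted.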